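`C[SiH:8](C)[CH2:6]/[CH:5]=[CH:7]/F`

Si8-C7 has to be made and Si8-C6 has to be broken; in the same step C6-C5 rises to a double bond and C5-C7 drops to a single bond. The whole change, with labels on the reacting atoms, is `C[SiH:8](C)[CH2:6]/[CH:5]=[CH:7]/F>>C[SiH:8](C)[C@H:7](F)[CH:5]=[CH2:6]`. The reactant is `C[SiH](C)C/C=C/F`, labelled `C[SiH:8](C)[CH2:6]/[CH:5]=[CH:7]/F`. Its open chain runs from the silicon atom Si8 through the methylene carbon C6 and the alkene carbon C5 to the alkene carbon C7. Besides C6, Si8 carries two methyl groups and one hydrogen. C6 carries two hydrogens, C5 carries one hydrogen, and C7 carries one hydrogen and the fluorine atom. As drawn, C6 and the fluorine atom stand trans across the alkene. The product is `C=C[C@@H](F)[SiH](C)C`, labelled `C[SiH:8](C)[C@H:7](F)[CH:5]=[CH2:6]`. In it the silicon atom sits at the other end of the three-carbon chain, on C7, and its two methyl groups and its hydrogen have travelled with it. The fluorine atom and the hydrogen of C7 stay where they were, so C7 now holds silicon, fluorine, hydrogen and C5: four different substituents, and a stereocentre drawn as one enantiomer. C5 keeps its one hydrogen and C6 keeps its two, and these two carbons now form a vinyl group on C7, with C6 as its terminal methylene. No hydrogen moves from one atom to another, and the carbon-fluorine bond stays intact. Reactant and product are neutral, open-chain isomers, each with one carbon-carbon double bond. A card of this reaction's class is counted over 33 reactions that we have computed ourselves, each with a path that joins its two ends; each is, as drawn, a 1,3-silyl shift of an allylsilane; all of them start from an (E)- or (Z)-3-substituted allylsilane with three hydrogens on silicon, an (E)-3-substituted allyldimethylsilane, or an (E)-crotylsilane with two hydrogens and an aryl or tert-butyl group on silicon; the same holds of this reaction, which is not one of them. Energies are electronic energies at ωB97M-V/def2-TZVP//B3LYP-D3(BJ)/def2-SVP in the gas phase; a barrier counts from the minimum at the reactant end of the path. The card's median barrier, 47.1 kcal/mol, serves as the estimate for this reaction; eight of ten of the card's barriers lie between 45.4 kcal/mol and 49.9 kcal/mol. With each member left out in turn, the median of the others misses its barrier by 1.8 kcal/mol on the mean and comes within two kcal/mol for 76% of them. Computed for this reaction itself, the barrier is 54.3 kcal/mol. That lies over the upper end of the span of the card's middle eight tenths. At 7.2 kcal/mol too low, the estimate's miss is larger than the card's mean error of 1.8 kcal/mol. At the saddle point, for Si8-C7 the card's middle eight tenths run from 2.29 Å to 2.40 Å; the median of all, 2.36 Å, is the estimate; the calculated length, 2.34 Å, lies 0.02 Å from it; for Si8-C6 the card's middle eight tenths run from 2.33 Å to 2.49 Å; the median of all, 2.37 Å, is the estimate; the calculated length, 2.39 Å, lies 0.02 Å from it. Judged by how far the bond changes have come, the transition state is central.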